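`C=[C:2](/[C:9](C)=[N:6]/N)[CH3:4]`

Look at what the two reactions share before you look at what differs. In both, a methyl carbon, C4, sits on C2 in the reactant and on N6 in the product. C4-N6 forms and C4-C2 breaks. Between the drawn structures C9-C2 rises to a double bond and C9-N6 drops to a single bond. The reacting atoms C4, C2, C9 and N6 form a ring of four atoms at the transition state of both members.

What is changed? Only the group on N6. The amino member reads `C=[C:2](/[C:9](C)=[N:6]/N)[CH3:4]>>C=[C:2]=[C:9](C)[N:6](N)[CH3:4]`, and the hydrogen member reads `[H]/[N:6]=[C:9](\C)[C:2](=C)[CH3:4]>>C=[C:2]=[C:9](C)[NH:6][CH3:4]`. Where does the varied group sit? Directly on N6, the atom that takes up the methyl group. You can now ask three things. What does the change do to the barrier? What does it do to the two bonds at C4? Where does the charge sit on the reacting atoms?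

A word on conventions: what follows is electronic energy at B3LYP-D3/TZVP in the gas phase wherever nothing else is named, with each barrier counted from the reactant as the data set optimised it on its own. The energies are the RGD1 data set's own, at B3LYP-D3/TZVP; the set assigned each saddle point to its reaction with a trained classifier and reports no path followed from any of them at a DFT level; bond orders and charges are ours, at B3LYP-D3(BJ)/def2-SVP on the data set's geometries. For the barrier the calculation finds that from the hydrogen member to the amino member the barrier in electronic energy at B3LYP-D3/TZVP in the gas phase (above the reactant as the data set optimised it on its own) goes down by 4.1 kcal/mol, from 99.4 kcal/mol to 95.3 kcal/mol.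

Now put the two saddle points side by side. The group stands on N6. The bond to ask about next is C4-N6, and the optimised structures show that C4-N6 at the transition state of the hydrogen member, 2.07 Å, and that bond at the transition state of the amino member, 2.09 Å, are about the same. Then comes the bond at the other side of the methyl carbon: C4-C2 at the transition state of the amino member, 2.30 Å, is shorter than that bond at the transition state of the hydrogen member, 2.34 Å. On the position of the saddle point between the two sides, the transition state is central in both members.

And the product side? Here the reaction energy in electronic energy at B3LYP-D3/TZVP in the gas phase (between the molecules of the two sides, each as the data set optimised it on its own) for the hydrogen member, 24.4 kcal/mol, is lower than that for the amino member, 31.4 kcal/mol.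

Before you read any charge, note that the charges are IAO charges and the bond orders are of Wiberg's kind, in the IAO basis, at B3LYP-D3(BJ)/def2-SVP on the data set's geometries. Take N6, the atom that bears the varied group: the charge on N6 at the transition state of the hydrogen member, -0.35 e, is more negative than that at the transition state of the amino member, -0.12 e. For the methyl carbon between its two partners, the charge on C4 at the transition state of the amino member, -0.37 e, is more negative than that at the transition state of the hydrogen member, -0.31 e. That leaves C2, the atom that gives up the methyl group, where the charge on C2 at the transition state of the amino member, -0.09 e, is more positive than that at the transition state of the hydrogen member, -0.18 e. Which charge on C2 goes with which barrier in this pair?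

In this pair the lower barrier in electronic energy at B3LYP-D3/TZVP in the gas phase goes with the less negative charge on C2 at the transition state.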